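Let us begin with what the forecaster could see, and what it could see nothing of. It had the two drawn structures, `N/[CH:4]=[C:9](\O)[CH:7]=O` going to `N[C@H:4]1[C:7](=O)[C@H:9]1O`, and the bonds that change. C9-H7 forms. C7-C4 forms, and that closes a ring of three carbons. C7-H7 breaks. It also knew the level and the medium. It had no energy, no geometry and no frequency.

From the drawings the forecaster reasoned that the open chain enjoys delocalisation from the amino group through the double bond to the aldehyde. It expected all of that to be gone once the small ring is closed. The step should therefore cost a great deal of energy, and the forecaster inferred that the saddle point would look like the product. It thought that moving a hydrogen to a neighbouring carbon without a cationic centre would be costly in itself, and that this cost would come on top of the ring closure. From that the forecaster concluded that the barrier would be very high. It pictured H7 as a bridge between C7 and C9. Because it assumed a late saddle point, the forecaster expected the C7-H7 contact to be the longer of the two.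

Now we turn to the optimised saddle point, where the reacting atoms form a ring of four. We start with the hydrogen and its new partner: the geometry has a C9-H7 distance of 1.52 Å at the transition state. On that contact, the forecast of 1.35 Å for C9-H7 came out 0.17 Å too short. The old partner comes next, and here we find a C7-H7 distance of 1.31 Å, against a C7-H7 distance of 1.12 Å at the reactant end of the path. The blind forecast of 1.45 Å for C7-H7 at the transition state came out 0.14 Å too long, which counts as a hit. But the guess that C7-H7 would be the longer of the two contacts does not hold: it is the shorter. The ring-closing contact shows a C7-C4 distance of 1.77 Å, and it ends as a C7-C4 distance of 1.49 Å at the product end of the path.

How does the molecule move through this point? There is a single imaginary frequency of 1197i cm-1. Within that mode, C9-H7 makes up 61% of the stretching of the three forming and breaking bonds in the imaginary mode, and C7-H7 makes up 38% of the stretching of the three forming and breaking bonds in the imaginary mode. For the carbon-carbon contact, C7-C4 makes up 1% of the stretching of the three forming and breaking bonds in the imaginary mode.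

How far has each bond come? A word on definitions: the charges are IAO charges and the bond orders are of Wiberg's kind, in the IAO basis, at B3LYP-D3(BJ)/def2-SVP. For the hydrogen's arrival, C9-H7 has covered 36% of the way to its product bond order at the transition state. For its departure, C7-H7 has covered 49% of the way to its product bond order. For the ring closure, C7-C4 has covered 61% of the way to its product bond order, and C7-C4 is further along than C9-H7 at the transition state. We can also write down that the three forming and breaking bonds have made 49% of their change in bond order on average at the transition state. Where the saddle point lies on the path is then the question, and the blind forecast that the transition state would be late does not hold: the saddle point is central.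

What remains on the board is the energy. Our convention: the level is ωB97M-V/def2-TZVP//B3LYP-D3(BJ)/def2-SVP in the gas phase and the energies are given in electronic energy, unless something else is named; a barrier is counted from the minimum at the reactant end of the path. Between the two ends the calculation gives a reaction energy of 43.3 kcal/mol in electronic energy between the minima at the two ends of the path at ωB97M-V/def2-TZVP//B3LYP-D3(BJ)/def2-SVP in the gas phase. For the climb itself we have three functionals on one geometry. One of them yields a 97.3 kcal/mol barrier in electronic energy above the minimum at the reactant end of the path at B3LYP-D3(BJ)/def2-SVP in the gas phase. A second returns a 96.9 kcal/mol barrier in electronic energy above the minimum at the reactant end of the path at M06-2X/def2-TZVP//B3LYP-D3(BJ)/def2-SVP in the gas phase. The third, our reference, comes out as a 95.9 kcal/mol barrier in electronic energy above the minimum at the reactant end of the path at ωB97M-V/def2-TZVP//B3LYP-D3(BJ)/def2-SVP in the gas phase. Regarding this height, the blind forecast of 66.0 kcal/mol for the barrier in electronic energy above the minimum at the reactant end of the path at ωB97M-V/def2-TZVP//B3LYP-D3(BJ)/def2-SVP in the gas phase came out 29.9 kcal/mol too low.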